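Notes to self on this pair, starting from the drawings. The methoxy member is `CS(=O)(=O)[N:5]=[N+:4]=[N-:7].CO[C:3](C)=[CH2:9]>>CO[C@:3]1(C)[N:5](S(C)(=O)=O)[N:4]=[N:7][CH2:9]1`, and the methyl member is `CS(=O)(=O)[N:5]=[N+:4]=[N-:7].C[C:3](C)=[CH2:9]>>CS(=O)(=O)[N:5]1[N:4]=[N:7][CH2:9][C:3]1(C)C`. The azide `CS(=O)(=O)[N:5]=[N+:4]=[N-:7]` is the same in both, with a methylsulfonyl group on N5 and N7 at the open end. On the alkene, C9 is a plain methylene end in both members. C3 carries one methyl group in both, and its second group is what varies: methoxy in one member, methyl in the other. N5-C3 forms and N7-C9 forms, so the drawn product has a ring of five atoms. So the swapped group sits right on an atom that gains a bond.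

The forecaster reasoned that the sulfonyl group would pull electron density from the azide. It expected the oxygen lone pair to push electron density toward C9 and narrow the orbital gap to the azide. It also expected the oxygen to stabilise positive character building at C3. The forecaster judged that the methoxy group would add only a minor penalty. It expected the methoxy member to have the lower barrier by a moderate amount.

The level is ωB97M-V/def2-TZVP//B3LYP-D3(BJ)/def2-SVP in the gas phase, the energies are given in electronic energy and a barrier is counted from the separated molecules, unless something else is named. The blind forecast that the methoxy member would have the lower barrier holds: the barrier in electronic energy above the separated molecules at ωB97M-V/def2-TZVP//B3LYP-D3(BJ)/def2-SVP in the gas phase for the methyl member, 17.8 kcal/mol, is higher than that for the methoxy member, 16.3 kcal/mol. On the size of the gap, the blind forecast of 3.5 kcal/mol for the gap by which the methoxy member would lie below the other, both barriers taken in electronic energy above the separated molecules at ωB97M-V/def2-TZVP//B3LYP-D3(BJ)/def2-SVP in the gas phase, came out 2.0 kcal/mol too large, which counts as a hit. From one member to the other, the barrier in electronic energy above the separated molecules at ωB97M-V/def2-TZVP//B3LYP-D3(BJ)/def2-SVP in the gas phase of the methoxy member lies 1.5 kcal/mol below that of the methyl member.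

Now the transition states, each with the reacting atoms in a ring of five atoms. The group stands on C3. The next bond to ask about is N5-C3. In the optimised structures, N5-C3 at the transition state of the methyl member, 2.29 Å, is shorter than that bond at the transition state of the methoxy member, 2.46 Å. Bond orders are Wiberg bond orders in the IAO basis, at B3LYP-D3(BJ)/def2-SVP. In those terms, the share of its change in bond order that N5-C3 has made at the transition state of the methyl member, 25%, is larger than that at the transition state of the methoxy member, 15%.

Next comes the bond at the other end of the azide. For this one, N7-C9 at the transition state of the methoxy member, 2.07 Å, is shorter than that bond at the transition state of the methyl member, 2.12 Å. As for its progress, the share of its change in bond order that N7-C9 has made at the transition state of the methyl member, 38%, and that at the transition state of the methoxy member, 40%, are about the same.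

Each member can also be read on its own. Inside the methoxy member, N7-C9 at the transition state of the methoxy member, 2.07 Å, is shorter than N5-C3, 2.46 Å, and at the transition state of the methoxy member, N7-C9 is further along than N5-C3. Inside the methyl member, N7-C9 at the transition state of the methyl member, 2.12 Å, is shorter than N5-C3, 2.29 Å. For where each saddle point sits on its path, the transition state is early in both members.

The step ends at the ring, and in the calculation the reaction energy in electronic energy between the separate, relaxed molecules of the two sides at ωB97M-V/def2-TZVP//B3LYP-D3(BJ)/def2-SVP in the gas phase for the methoxy member, -26.7 kcal/mol, is higher than that for the methyl member, -31.0 kcal/mol. The geometry's own level in the calculation adds that the barrier in electronic energy above the separated molecules at B3LYP-D3(BJ)/def2-SVP in the gas phase for the methoxy member, 7.8 kcal/mol, is lower than that for the methyl member, 10.2 kcal/mol.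

Does the N5-C3 distance at the transition state go along with the barrier in this pair?

In this pair the lower barrier in electronic energy above the separated molecules at ωB97M-V/def2-TZVP//B3LYP-D3(BJ)/def2-SVP in the gas phase goes with the longer N5-C3 distance at the transition state.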